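Notes to self on one fork. Two starting molecules, the nitrone `C/[N+:6]([O-:7])=[CH:8]/c1ccc(F)cc1` and the bromoalkyne `C[C:3]#[C:5]Br`, and two ways of joining them. The nitrone brings a chain of three atoms: O7 on N6, and N6 double-bonded to C8. N6 carries a methyl group and the formal plus charge, O7 the formal minus charge, and C8 a hydrogen and a para-fluorophenyl ring. The alkyne brings two carbons: C3 with its methyl group and C5 with its bromine. Each end of the chain has to find a carbon of the alkyne, and that is the whole fork: two pairings, two regioisomeric products.

On the bromo-bearing carbon at oxygen path, drawn as `C/[N+:6]([O-:7])=[CH:8]/c1ccc(F)cc1.C[C:3]#[C:5]Br>>C[N:6]1[O:7][C:5](Br)=[C:3](C)[C@H:8]1c1ccc(F)cc1`, C8-C3 and O7-C5 form. The bromine ends up on the ring carbon bonded to O7 and the methyl group on the ring carbon bonded to C8, giving `CC1=C(Br)ON(C)[C@@H]1c1ccc(F)cc1`. On the bromo-bearing carbon at carbon path, drawn as `C/[N+:6]([O-:7])=[CH:8]/c1ccc(F)cc1.C[C:3]#[C:5]Br>>C[N:6]1[O:7][C:3](C)=[C:5](Br)[C@H:8]1c1ccc(F)cc1`, the partners swap: C8-C5 and O7-C3 form. Now the bromine stands on the ring carbon bonded to C8 and the methyl group on the ring carbon bonded to O7, giving `CC1=C(Br)[C@@H](c2ccc(F)cc2)N(C)O1`.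

Some things are common to the two drawings. Two bonds form on each path, and each product has a five-membered ring of N6, O7, C8 and the two alkyne carbons. C8-N6 drops to a single bond, the triple bond between C3 and C5 ends as the double bond of the ring, and the formal charges on N6 and O7 are gone in the products. At each transition state the reacting atoms form a ring of five atoms.

What is open? How far have the new bonds come at each transition state? How high is each barrier? Which path does the calculation favour, and by how much?

Bond progress needs a convention: bond orders are Wiberg bond orders in the IAO basis, at B3LYP-D3(BJ)/def2-SVP. Take the bromo-bearing carbon at oxygen path. Its optimised saddle point has C8-C3 at 2.28 Å and O7-C5 at 2.05 Å at the transition state of the bromo-bearing carbon at oxygen path. Here C8-C3 has covered 30% of the way to its product bond order, and O7-C5 has covered 31% of the way to its product bond order. Same questions for the bromo-bearing carbon at carbon path. Its saddle point has C8-C5 at 2.22 Å and O7-C3 at 2.12 Å at the transition state of the bromo-bearing carbon at carbon path. Here C8-C5 has covered 31% of the way to its product bond order, and O7-C3 has covered 29% of the way to its product bond order.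

Next, the heights of the two saddle points. The level is ωB97M-V/def2-TZVP//B3LYP-D3(BJ)/def2-SVP in the gas phase, the energies are given in electronic energy and a barrier is counted from the separated molecules, unless something else is named. Set side by side, going from the bromo-bearing carbon at carbon path to the bromo-bearing carbon at oxygen path raises the barrier in electronic energy above the separated molecules at ωB97M-V/def2-TZVP//B3LYP-D3(BJ)/def2-SVP in the gas phase by 2.1 kcal/mol, from 14.1 kcal/mol to 16.2 kcal/mol. On those two barriers, the bromo-bearing carbon at carbon path is favoured over the bromo-bearing carbon at oxygen path, of the paths computed.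

Now what separates the transition states, one question at a time. Where do they stand along the reaction? The transition state is early in both paths. And the balance of the two new bonds? O7-C5 and C8-C3 are about equally far along at the transition state of the bromo-bearing carbon at oxygen path. Then the product side, with each ring closed. The reaction energy in electronic energy between the separate, relaxed molecules of the two sides at ωB97M-V/def2-TZVP//B3LYP-D3(BJ)/def2-SVP in the gas phase on the bromo-bearing carbon at carbon path, -52.5 kcal/mol, is lower than that on the bromo-bearing carbon at oxygen path, -49.7 kcal/mol. One last look at the two barriers: the barrier in electronic energy above the separated molecules at B3LYP-D3(BJ)/def2-SVP in the gas phase on the bromo-bearing carbon at oxygen path, 12.1 kcal/mol, is higher than that on the bromo-bearing carbon at carbon path, 9.6 kcal/mol.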